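Here is the step as drawn: `COC(=O)C[C:5](/[CH:1]=[CH:2]/COC[CH:6]=[CH2:4])=[CH2:9]>>COC(=O)C[C:5]1=[CH:1][C@H:2]2COC[C@@H:6]2[CH2:4][CH2:9]1`.

Left side. C5 carries a methylene that leads to the ester group. C5 is double-bonded to C9, a methylene end. C5 is also bonded to C1, and C1 is double-bonded to C2. So C9, C5, C1 and C2 make a chain of two double bonds joined by one single bond. C2 carries a methylene, then comes an oxygen, then a second methylene, and that methylene is bonded to C6. C6 is double-bonded to C4, the other methylene end. Besides this tether, C2 and C6 bear only hydrogen.

Right side. C2-C6 forms and C9-C4 forms, two new bonds in the same step. C1-C5 rises to a double bond. C2-C1 drops to a single bond, C5-C9 drops to a single bond, and C6-C4 drops to a single bond. Six atoms now close a ring: C5, C1, C2, C6, C4 and C9. The tether closes a second ring of five atoms: C2, a methylene, the oxygen, the other methylene and C6. The two rings share C2-C6. The side chain with the ester group stays on C5.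

The step drawn here, read from left to right, is an intramolecular Diels-Alder reaction.

I have the bonds, so I turn to the energy. The saddle point and the minima on both sides were optimised at B3LYP-D3(BJ)/def2-SVP, and every other level is a single point on those structures. The saddle point is trans: the two rings meet at a reacting carbon-carbon bond, and the two atoms on its carbons that lie in neither ring are on opposite sides of that bond. Here the level is B3LYP-D3(BJ)/def2-SVP in the gas phase, energies are told in electronic energy and a barrier is measured from the reactant at its lowest located minimum, save where something else is named.

What does each other level do to the barrier? What barrier stands at each level? And what reaction energy?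

I take the shifts one level at a time. I begin with B3LYP/6-31G(d). From B3LYP-D3(BJ)/def2-SVP to B3LYP/6-31G(d)//B3LYP-D3(BJ)/def2-SVP the barrier, counted from the reactant at its lowest located minimum, rises by 7.3 kcal/mol; both barriers are in electronic energy in the gas phase. Next comes B3LYP-D3(BJ)/def2-TZVP, a change of basis set alone. From B3LYP-D3(BJ)/def2-SVP to B3LYP-D3(BJ)/def2-TZVP//B3LYP-D3(BJ)/def2-SVP the barrier, counted from the reactant at its lowest located minimum, rises by 3.1 kcal/mol; both barriers are in electronic energy in the gas phase. Then I change functional and basis set and reach M06-2X/6-311+G(d,p). From B3LYP-D3(BJ)/def2-SVP to M06-2X/6-311+G(d,p)//B3LYP-D3(BJ)/def2-SVP the barrier, counted from the reactant at its lowest located minimum, rises by 4.2 kcal/mol; both barriers are in electronic energy in the gas phase.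

Now the barriers themselves, in the same order, with the geometry's own level in front. One set of structures, the saddle point and the minima on both sides as optimised at B3LYP-D3(BJ)/def2-SVP, gives a barrier in electronic energy above the reactant at its lowest located minimum in the gas phase of 19.6 kcal/mol at B3LYP-D3(BJ)/def2-SVP, 26.9 kcal/mol at B3LYP/6-31G(d), 22.7 kcal/mol at B3LYP-D3(BJ)/def2-TZVP and 23.8 kcal/mol at M06-2X/6-311+G(d,p).

Now the other end of the path, the product with its two new rings. The calculation assigns the step a -35.4 kcal/mol reaction energy in electronic energy between the reactant and the product, each at its lowest located minimum at B3LYP-D3(BJ)/def2-SVP in the gas phase. I keep the same order of levels. The first single point brings a -31.9 kcal/mol reaction energy in electronic energy between the reactant and the product, each at its lowest located minimum at B3LYP/6-31G(d)//B3LYP-D3(BJ)/def2-SVP in the gas phase. The second brings a -29.3 kcal/mol reaction energy in electronic energy between the reactant and the product, each at its lowest located minimum at B3LYP-D3(BJ)/def2-TZVP//B3LYP-D3(BJ)/def2-SVP in the gas phase. The third brings a -36.6 kcal/mol reaction energy in electronic energy between the reactant and the product, each at its lowest located minimum at M06-2X/6-311+G(d,p)//B3LYP-D3(BJ)/def2-SVP in the gas phase.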